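`Clc1ccccc1[N:4]=[N+:5]=[N-:8].C[C:3](C)=[CH2:9]`

Which bonds have to be made and broken between N4, N8, C3 and C9 in `Clc1ccccc1[N:4]=[N+:5]=[N-:8].C[C:3](C)=[CH2:9]>>C[C:3]1(C)[N:4](c2ccccc2Cl)[N:5]=[N:8][CH2:9]1`? As drawn, from left to right, this step is a 1,3-dipolar cycloaddition of an azide to an alkene. Start with what you have in hand. The azide is a chain of three nitrogens, N4, N5 and N8, drawn with one double bond from N4 to N5 and another from N5 to N8, a formal positive charge on N5 and a formal negative charge on N8. N4 is the nitrogen that carries the benzene ring, and the ring carbon next to that attachment point bears a chlorine. The alkene has its double bond between C3 and C9: C3 carries two methyl groups, and C9 is a methylene end with two hydrogens. So what has to happen? Two bonds form, N4-C3 and N8-C9. Look at which ends meet: the nitrogen with the chlorophenyl group bonds to the carbon with the two methyl groups, and the terminal nitrogen bonds to the methylene carbon. Is anything broken outright? Nothing on the drawing breaks completely. N4-N5 drops to a single bond, and C3-C9 drops to a single bond. Between N5 and N8 the drawing shows a double bond on both sides, and the formal charges on N5 and N8 are gone. At the saddle point, the reacting atoms form a ring of five atoms. What do you have at the end? The product holds a new five-membered ring, closed by the two new bonds, with the chlorophenyl group on N4 and the two methyl groups on C3. Electronic energies in the gas phase, barriers from the separated molecules; both levels on geometries from B3LYP-D3(BJ)/def2-SVP. At B3LYP/def2-SVP this step's barrier is 21.0 kcal/mol, at B3LYP-D3(BJ)/def2-SVP 11.6 kcal/mol: a move by -9.4 kcal/mol. The class's own record, 443 steps computed alike: a median move of -7.8 kcal/mol, eight of ten from -9.4 kcal/mol to -6.3 kcal/mol: this step lies at the lower edge of that span. A next step of this class computed alike: its barrier at B3LYP/def2-SVP plus the class's median, give or take 1.6 kcal/mol, is what to expect at B3LYP-D3(BJ)/def2-SVP: it held in eight of ten or more of these steps. Tried on this step: 13.2 kcal/mol expected, 11.6 kcal/mol found at B3LYP-D3(BJ)/def2-SVP: off by 1.6 kcal/mol, inside the allowance.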